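I start with the drawing: `CC(=O)[CH:1]=[N+:6]=[N-:4].COC(=O)C[C:5](C)=[CH2:9]>>COC(=O)C[C@@:5]1(C)[N:4]=[N:6][C@H:1](C(C)=O)[CH2:9]1`. C1 carries one hydrogen and an acetyl group. It is joined to N6, the middle nitrogen, and N4 is the end nitrogen. On the other partner, C9 is a methylene end. C5 carries a methyl group and a methylene group that leads on to the methyl ester group.

Now I read off what must change. C1-C9 forms. N4-C5 forms. C1-N6 drops to a single bond. C9-C5 drops to a single bond. That settles the connectivity, and I move on.

As drawn, from left to right, this step is a 1,3-dipolar cycloaddition of a diazo compound to an alkene.

Next I fix the structures that I am going to use. The saddle point and the minima on both sides were optimised at B3LYP-D3(BJ)/def2-SVP. Every other level here is a single point on those geometries. In the optimised saddle point, the reacting atoms form a ring of five atoms. The shape is s-trans: the non-reacting carbonyl group on C1 has its oxygen on the side of its bond to C1 away from the double bond C1-N6.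

Three questions stay open. How high is this saddle point? What does a change of level do to that number when the structures stay as they are? How far apart do the two sides of the step lie?

I need a convention before any energy. What follows is electronic energy at B3LYP-D3(BJ)/def2-SVP in the gas phase, with each barrier counted from the separated molecules, wherever nothing else is named.

I take the shifts first, one level at a time. With B3LYP-D3(BJ)/def2-SVP as the reference, M06-2X/6-311+G(d,p)//B3LYP-D3(BJ)/def2-SVP gives a barrier, counted from the separated molecules, that is 2.9 kcal/mol higher, in electronic energy in the gas phase. I go on to the next level. With B3LYP-D3(BJ)/def2-SVP as the reference, ωB97X-D/def2-TZVP//B3LYP-D3(BJ)/def2-SVP gives a barrier, counted from the separated molecules, that is 6.3 kcal/mol higher, in electronic energy in the gas phase.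

Now the barriers themselves, in the same order. Level after level on the same structures (the saddle point and the minima on both sides, from B3LYP-D3(BJ)/def2-SVP), the barrier in electronic energy above the separated molecules in the gas phase reads 15.1 kcal/mol at B3LYP-D3(BJ)/def2-SVP, 18.0 kcal/mol at M06-2X/6-311+G(d,p) and 21.4 kcal/mol at ωB97X-D/def2-TZVP.

Now the reaction energies, and I keep the same order of levels again. I begin with a reaction energy of -30.2 kcal/mol between the separate, relaxed molecules of the two sides, in electronic energy at B3LYP-D3(BJ)/def2-SVP in the gas phase. Next comes a reaction energy of -35.6 kcal/mol between the separate, relaxed molecules of the two sides, in electronic energy at M06-2X/6-311+G(d,p)//B3LYP-D3(BJ)/def2-SVP in the gas phase. Then I have a reaction energy of -32.0 kcal/mol between the separate, relaxed molecules of the two sides, in electronic energy at ωB97X-D/def2-TZVP//B3LYP-D3(BJ)/def2-SVP in the gas phase.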